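`C[S@:3](=[O:9])[CH2:6]/[CH:5]=[CH:7]/C(F)(F)F`

The ring of atoms in which the bonds change has five atoms at the saddle point: S3, O9, C7, C5 and C6, taken in that order around it. The reaction as drawn is `C[S@:3](=[O:9])[CH2:6]/[CH:5]=[CH:7]/C(F)(F)F>>C[S:3][O:9][C@H:7](C(F)(F)F)[CH:5]=[CH2:6]`.

The step drawn here, read from left to right, is a [2,3]-sigmatropic rearrangement of an allylic sulfoxide or selenoxide (the Mislow-Evans type).

What is the starting molecule? It is `C[S@:3](=[O:9])[CH2:6]/[CH:5]=[CH:7]/C(F)(F)F`, an allylic sulfoxide. Sulfur S3 bears a methyl group, is drawn with a double bond to oxygen O9, and is joined to the methylene carbon C6. S3 is also drawn as a stereocentre. C6 is joined to C5, a carbon that bears one hydrogen and has a double bond to C7. C7 bears one hydrogen and the trifluoromethyl group.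

What is the product? It is `[CH2:6]=[CH:5][C@H:7]([O:9][S:3]C)C(F)(F)F`, a sulfenate ester. The methyl group remains on S3, and a single bond joins S3 to O9. O9 is joined to C7, which is drawn as a stereocentre and bears one hydrogen, the trifluoromethyl group and C5. C5 and C6 make up a vinyl group with a methylene end at C6.

Which bonds form and which break? One bond forms: C7-O9 joins the oxygen to the carbon that bears the trifluoromethyl group. One bond breaks: C6-S3 is lost, and the sulfur leaves the methylene carbon.

Which bonds change their order? There are three. C5-C6 rises to a double bond. C7-C5 drops to a single bond. S3-O9 drops to a single bond.

What happens to the three-carbon chain as a whole? In the reactant, sulfur stands on its C6 end and the trifluoromethyl group on its C7 end. In the product, oxygen stands on the C7 end, and the C6 end is a bare methylene.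

What stands on the reacting atoms throughout? The methyl group stays on S3, and the trifluoromethyl group stays on C7. C5 keeps its one hydrogen from start to end.

At B3LYP-D3(BJ)/def2-SVP in the gas phase: electronic energies, counted from the minimum at the reactant end of the path; a bond's progress is the share made of its change in Wiberg bond order between the path's two ends. The barrier comes to 13.1 kcal/mol, the reaction energy to -7.7 kcal/mol. At the saddle point C7-O9 measures 2.04 Å (bond order 0.37) and C6-S3 measures 2.49 Å (bond order 0.34).

There the two forming and breaking bonds have come 47% of their way on the mean; in its class, 96 steps computed alike, the median is 45% and eight of ten lie between 39% and 49%: this step lies inside that span. Up to a reaction energy of -10.2 kcal/mol, their median, these steps make up the more downhill half, with saddle points at a median of 43%; the other half at 47%: in this class the bonds have come less far at the saddle points of the more downhill steps; this step is of the less downhill half. Three classes computed alike, in the order of their median reaction energies, each with that median and with the median of how far the bonds have come at its saddle points: a gas-phase insertion of a singlet carbene into the O-H bond of a single alcohol molecule, 84 steps: -62.1 kcal/mol, 50%; this step's class, 96 steps: -10.2 kcal/mol, 45%; an azide-tetrazole ring closure, 385 steps: +0.9 kcal/mol, 36%. In this step's class the bonds have come within 6 points of the class's median in eight of ten or more of the steps: so much to allow for on a next step of the class; less far the more downhill that next step is. Oxidised sulfur needs a larger basis than def2-SVP. With the geometries unchanged, a better level, ωB97M-V/def2-TZVP, gives this step a barrier of 26.0 kcal/mol and a reaction energy of +1.7 kcal/mol. At ωB97M-V/def2-TZVP the median reaction energy for this step's class would be about -1 kcal/mol in place of -10.2 kcal/mol. At ωB97M-V/def2-TZVP the median reaction energy for the azide-tetrazole ring closure would be about -5 kcal/mol in place of +0.9 kcal/mol, so over half of the steps counted for it are downhill, not uphill. In solution an allylic sulfoxide is as a rule more stable than its sulfenate, so that rearrangement usually runs slightly uphill.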